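From `CO/[CH:4]=[CH:7]/[CH:3]=[CH2:2].C[C:8](c1ccco1)=[S:6]>>CO[C@H:4]1[CH:7]=[CH:3][CH2:2][S:6][C@:8]1(C)c1ccco1`, the bonds to make are C4-C8 and C2-S6. The step drawn here, read from left to right, is a hetero-Diels-Alder reaction of a diene with a thiocarbonyl compound. On the left stands the diene `[CH2:2]=[CH:3]/[CH:7]=[CH:4]/OC`, a four-carbon chain with double bonds C4-C7 and C3-C2 joined by the single bond C7-C3. Its two ends are C4, which carries a methoxy group and one hydrogen, and C2, a methylene end. Its partner is the thiocarbonyl compound `C[C:8](=[S:6])c1ccco1`: C8 is double-bonded to S6 and also carries a methyl group and a furan ring, attached through the ring carbon next to the furan oxygen. On the right stands the product `CO[C@H:4]1[CH:7]=[CH:3][CH2:2][S:6][C@:8]1(C)c1ccco1`, a six-membered ring made of C4, C7, C3, C2, S6 and C8, with sulfur as its one heteroatom. Each new bond starts from an end of the diene: C4 is now bonded to C8, and C2 to S6. C8-S6 drops to a single bond. C4-C7 drops to a single bond, and so does C3-C2. C7-C3 rises to a double bond, the one double bond of the new ring. C4 and C8 are drawn as stereocentres, each with its configuration given. By reaction energy is meant the difference between the separate, relaxed molecules of the two sides; the geometries come from B3LYP-D3(BJ)/def2-SVP and stay the same at both levels; all energies are electronic energies in the gas phase. This step's reaction energy is -24.7 kcal/mol at B3LYP-D3(BJ)/def2-SVP and -31.1 kcal/mol at ωB97M-V/def2-TZVP, a shift of -6.4 kcal/mol. Over 160 counted steps of this class, the shift has a median of -3.8 kcal/mol, eight of ten from -5.9 kcal/mol to -1.6 kcal/mol; this step is among those counted and lies under that span. As to a further step of the class, take 3.8 kcal/mol off the value at B3LYP-D3(BJ)/def2-SVP, and the result estimates that step's reaction energy at ωB97M-V/def2-TZVP; 2.2 kcal/mol is the margin, as far as that span reaches from the median; the margin tells how well the one level can stand in for the other in this class, not how accurate either is; the margin, 2.2 kcal/mol, is more than half of the median's 3.8 kcal/mol: the rule tells which way the reaction energy shifts rather than by how much. This step by the rule: -24.7 kcal/mol less 3.8 kcal/mol comes to -28.5 kcal/mol; the value computed at ωB97M-V/def2-TZVP is -31.1 kcal/mol; the difference, 2.6 kcal/mol, is outside the margin; taken over unchanged, the value at B3LYP-D3(BJ)/def2-SVP would lie 6.4 kcal/mol from the one at ωB97M-V/def2-TZVP.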